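The question: in `Cl/[CH:5]=[C:7](c1ccccc1)/[CH:11]=[CH:3]\[CH:10]=[CH:2]/[CH3:4]>>Cl[CH2:5]/[C:7](c1ccccc1)=[CH:11]\[CH:3]=[CH:10]/[CH:2]=[CH2:4]`, which bonds have to be made and broken between the named atoms, and what barrier does this step carry? As drawn, from left to right, this step is a [1,7]-sigmatropic hydrogen shift.

H4-C5 has to form and H4-C4 has to break; every other change lies in the carbon chain that links C4 to C5. The reactant is an open chain of seven carbon atoms, in the order C4, C2, C10, C3, C11, C7, C5. Three double bonds are drawn in it, C2-C10, C3-C11 and C7-C5, and they alternate with the single bonds C4-C2, C10-C3 and C11-C7. The two ends of the chain differ. C4 is a methyl carbon bearing three hydrogens, H4 among them, and it is joined to C2. C5 is a vinylic carbon bearing one hydrogen and one chlorine atom, and it is double-bonded to C7. C7 also bears a phenyl group, and the benzene ring stands unchanged on both sides of the reaction. C2, C10, C3 and C11 bear one hydrogen each and keep it, and the chlorine atom stays on C5.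

H4 leaves C4 and arrives at C5. C4-C2, C10-C3 and C11-C7 each rise to a double bond, while C2-C10, C3-C11 and C7-C5 each drop to a single bond. In the product `[CH2:4]=[CH:2]/[CH:10]=[CH:3]\[CH:11]=[C:7](/[CH2:5]Cl)c1ccccc1`, C4 is a methylene end bearing two hydrogens, and C5 is a saturated carbon bearing the former H4, a second hydrogen and the chlorine atom, so that C7 now carries a chloromethyl group beside its phenyl group.

Both barriers are electronic energies in the gas phase, counted from the reactant at its lowest located minimum, on geometries from B3LYP-D3(BJ)/def2-SVP. +1.4 kcal/mol: by so much this step's barrier moves from M06-2X/def2-TZVP, 27.5 kcal/mol, to ωB97M-V/def2-TZVP, 28.9 kcal/mol. Its class, 151 steps computed alike, has a median of +1.4 kcal/mol for that change, with eight of ten from +1.0 kcal/mol to +1.9 kcal/mol: this step lies inside that span. What to allow for on a next step of this class computed alike: 0.5 kcal/mol around the barrier at M06-2X/def2-TZVP with the class's median added, as in eight of ten or more of these steps. For this step too the sum came within the allowance: 28.9 kcal/mol, 0.0 kcal/mol from its barrier at ωB97M-V/def2-TZVP.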